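Bonds first, on this rhodium complex and its product: `[Rh+2:3]<-1<-2<-3<-4(<-[n:6]5c(c6c(cccc6)cc5-c5ccc(cc5)OC)-c5[cH:1]c(ccc5)OC)([O:2]C(C(C)(C)C)=[O:5])<-[c-]5(C)[c]4([c]3(C)[c]1(C)[c]25C)C>>[Rh+2:3]<-1<-2<-3<-4<-5([c:1]6c(OC)cccc6-c6[n:6]5c(-c5ccc(OC)cc5)cc5ccccc65)(<-[O:2]=C(C(C)(C)C)[OH:5])<-[c]5([c]4([c]1(C)[c]2(C)[c-]53C)C)C`. By the drawing, Rh3-C1 and H1-O5 form, and C1-H1 breaks. The change drawn is a metalation of an aromatic carbon by rhodium, with the proton passed to a bound carboxylate. In the starting complex Rh3 carries pentamethylcyclopentadienyl and pivalate. The source of energies and geometries is OrbMol v2, a neural network potential. Now read the drawing around the metal: N6, the isoquinoline nitrogen, sits on Rh3 too, O2 is the pivalate's contact with the metal, and O5 is the pivalate oxygen that ends up carrying the former H1. The ring with C1 hangs on the isoquinoline carbon beside N6, and a methoxy group occupies the ring carbon next to C1. On the other side of N6, the isoquinoline carbon carries a phenyl ring with a methoxy group opposite its point of attachment. At the start C1 is within reach of Rh3, a contact that is not drawn. The system is a singly charged cation, treated without a counterion. In the end drawing, Rh3, C1, N6 and the two carbons between C1 and N6 form a metallacycle, and pivalic acid sits on Rh3 through O2.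

Working from the kind of step, the drawing and a short note on the start, with no number to lean on, the forecaster reasoned that O5 was a good internal base, that the positive charge made C1-H1 more acidic, and that an aryl ring already near the metal had little reorganising left to do, so the barrier looked modest. It saw the methoxy group beside C1 pulling both ways: withdrawal through the sigma framework helped deprotonation and strengthened Rh3-C1, while crowding against the ring on the metal and the aryl's twist toward the isoquinoline plane added strain. That put the barrier, in its view, a little above the lowest values for such steps. It pictured the saddle point as a balanced proton shuttle, with Rh3-C1 almost finished, C1-H1 well stretched and H1 about midway to O5. For the end, it reasoned that a strong metal-aryl bond and a new chelate, with the neutral acid still held through O2, roughly paid for the lost ionic attraction between carboxylate and metal and for the strain, leaving a mildly exothermic step.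

Now for what the calculation found. OrbMol v2 imitates ωB97M-V/def2-TZVPD, and a small network taught at this level on like steps corrected its electronic energies. Electronic energies include no zero-point energy, while a hydrogen moves in this step. Barriers start from the starting minimum, as gas-phase electronic energy. The step has to clear a 14.3 kcal/mol barrier. A single initial conformer stands behind the barrier. The barrier is counted from the form with a free carboxylate arm, not from the chelate. The guess of 10.0 kcal/mol for the barrier turned out 4.3 kcal/mol too low. The step ends 7.2 kcal/mol below its start. On end minus start the forecaster named -3.0 kcal/mol, which is 4.2 kcal/mol too high. The profile also carries a return barrier of 21.5 kcal/mol.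

Next comes the geometry, one bond at a time, starting on the metal. In the first minimum Rh3-C1 is 2.56 Å, at the saddle point 2.18 Å, in the second minimum 2.02 Å. For Rh3-C1 at the transition state the guess, 2.18 Å, equals what was computed. Now the proton's side of the story. C1-H1 is 1.08 Å in the first minimum and 1.24 Å at the transition state. The guess for C1-H1 in the transition state, 1.36 Å, ended up 0.12 Å too long. Then its arrival. H1-O5 runs from 1.44 Å at the saddle point to 0.98 Å in the second minimum. At the transition state the angle C1-H1-O5 comes to 164°. The carboxylate's contact gets its own line in my notes. Rh3-O2 is 2.05 Å in the first minimum, 2.11 Å at the saddle and 2.17 Å in the second minimum. Last, the frame around the metal. The angle O2-Rh3-C1 measures 95° in the transition structure. The angle N6-Rh3-C1 passes from 74° in the transition structure to 78° in the second minimum.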